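`C=C[C:2](C(=O)OC)=[N+:8]=[N-:4].N#C[C:6](C#N)=[CH2:9]`

Which bonds have to be made and broken among C2, N8, N4, C6 and C9 in `C=C[C:2](C(=O)OC)=[N+:8]=[N-:4].N#C[C:6](C#N)=[CH2:9]>>C=C[C@@:2]1(C(=O)OC)[N:8]=[N:4][C:6](C#N)(C#N)[CH2:9]1`?

As drawn, from left to right, this step is a 1,3-dipolar cycloaddition of a diazo compound to an alkene.

Two bonds form, C2-C9 and N4-C6. No bond breaks. C2-N8 drops to a single bond, and C9-C6 drops to a single bond. N8-N4 is drawn double on each side of the arrow.

What does the diazo compound bring to these bonds? In `C=C[C:2](=[N+:8]=[N-:4])C(=O)OC` the chain runs C2, N8, N4, with a formal positive charge on N8 and a formal negative charge on N4. Beyond the chain, C2 bears two groups: a vinyl group and a methyl ester group. Neither group holds a bond that changes.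

And the alkene? In `[CH2:9]=[C:6](C#N)C#N` the double bond joins C9 to C6. C9 is a methylene end with two hydrogens. C6 bears two cyano groups, and their carbon-nitrogen triple bonds stay as drawn.

Which end meets which? The two ends of the diazo chain take up the two ends of the alkene: C2 is joined to the methylene end C9, and N4 is joined to C6, the carbon with the cyano groups. N8, the middle atom of the chain, gets no new partner.

What is new in the product? `C=C[C@:2]1(C(=O)OC)[CH2:9][C:6](C#N)(C#N)[N:4]=[N:8]1` holds a ring of five atoms, closed by the two new bonds. C2 now bears the vinyl group, the ester group, N8 and C9, and it is drawn with one configuration. C6 now bears its two cyano groups, C9 and N4. N8 and N4 carry no formal charge.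

The geometries come from B3LYP-D3(BJ)/def2-SVP; the barriers, electronic energies in the gas phase, count from the separated molecules. Between B3LYP/def2-SVP and B3LYP-D3(BJ)/def2-SVP this step's barrier moves by -9.5 kcal/mol: from 17.6 kcal/mol to 8.1 kcal/mol. Of its class 633 steps are computed alike: for them that move has a median of -8.4 kcal/mol, and eight of ten lie between -10.2 kcal/mol and -6.8 kcal/mol: this step lies inside that span. Add the class's median to a barrier at B3LYP/def2-SVP: in eight of ten or more of these steps the sum lay within 1.8 kcal/mol of the barrier at B3LYP-D3(BJ)/def2-SVP; on a next step of the class allow for as much. Held against this step: the sum, 9.2 kcal/mol, lies 1.1 kcal/mol from the barrier at B3LYP-D3(BJ)/def2-SVP, 8.1 kcal/mol: inside the allowance.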